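The step as drawn is `C=[C:9](C)[NH:5][CH:7](N)[N:6](C)C>>[H]/[N:5]=[CH:7]/N.C=[C:9](C)[N:6](C)C`. The forecaster thought at once of a concerted four-center exchange. What can be read off the structures comes before anything else. In the reactant C7 carries N5, N6, a free amino group and one hydrogen. N6 bears two methyl groups, and N5 links C7 to C9, the alkene carbon that also holds a methyl group. On the product side N5 and C7 share a double bond, and N6 is bonded to C9. So N6-C9 forms, N5-C9 breaks, C7-N6 breaks and C7-N5 rises to a double bond.

The forecaster pictured N6 passing from C7 to C9 through a ring of four atoms made up of N6, C7, N5 and C9. What would such a passage cost? The forecaster reasoned that four-center rearrangements should be costly because the orbitals should overlap poorly. The forecaster thought the second amino group on C7 should ease the stretching of C7-N6 because it would spread the positive charge developing at C7. The forecaster argued further that N5 could shift its lone pair toward C7 as N5-C9 loosened. The forecaster judged that these aids should offset part of the cost, and it guessed a figure for the barrier.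

What should the saddle point look like? The forecaster reasoned that the bond being broken and the bond being formed should be roughly balanced because both products should be well stabilized. The forecaster concluded that the transition state would be central. The forecaster guessed a length for N6-C9 and for C7-N6. The forecaster expected C7-N6 to be somewhat shorter than N6-C9 because the neighbouring amino group would assist the breaking of C7-N6.

Each of these claims needs a test. Is there a saddle point to speak of, and what kind of path runs through it? The optimised structure has a single imaginary frequency of 514i cm-1, and along the path the bonds change in one stage. Which bond carries the motion across that saddle point? Of the stretching of the three forming and breaking bonds in the imaginary mode, N5-C9 makes up 59%.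

Energies need a convention before they mean anything. Unless something else is named, an energy here is an electronic energy at ωB97M-V/def2-TZVP on geometries from B3LYP-D3(BJ)/def2-SVP in the gas phase, and a barrier is counted from the minimum at the reactant end of the path. How do the two ends of the path compare? The step comes with a reaction energy of -2.3 kcal/mol in electronic energy between the minima at the two ends of the path at ωB97M-V/def2-TZVP//B3LYP-D3(BJ)/def2-SVP in the gas phase. And how high is the pass between them? Keeping the structures of the saddle point and of the minima on both sides as B3LYP-D3(BJ)/def2-SVP gave them, the barrier in electronic energy above the minimum at the reactant end of the path in the gas phase is 71.2 kcal/mol at B3LYP-D3(BJ)/def2-SVP, 70.0 kcal/mol at M06-2X/def2-TZVP and 69.0 kcal/mol at ωB97M-V/def2-TZVP. The blind forecast of 38.0 kcal/mol for the barrier in electronic energy above the minimum at the reactant end of the path at ωB97M-V/def2-TZVP//B3LYP-D3(BJ)/def2-SVP in the gas phase lies 31.0 kcal/mol under the calculated value.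

The distances are the next thing to pin down. What is the length of the forming bond? The product end of the path has N6-C9 at 1.38 Å at the product end of the path, and the saddle point has N6-C9 at 1.63 Å at the transition state. The forecast of 2.05 Å for N6-C9 is 0.42 Å longer than the calculated value. What of the bond that leaves C7? The path opens with C7-N6 at 1.46 Å at the reactant end of the path, and the saddle point has C7-N6 at 1.67 Å at the transition state. The forecast of 1.95 Å for C7-N6 is 0.28 Å longer than the calculated value. For the third bond the path opens with N5-C9 at 1.39 Å at the reactant end of the path, and the saddle point has N5-C9 at 1.81 Å at the transition state. C7-N6 at the transition state, 1.67 Å, is shorter than N5-C9, 1.81 Å.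

Lengths leave open how far each bond has travelled, and charges need a definition as well. Bond orders are Wiberg bond orders in the IAO basis and charges are IAO charges, at B3LYP-D3(BJ)/def2-SVP. What do N5 and N6 carry along the way? The path opens with a charge of -0.36 e on N5 at the reactant end of the path and a charge of -0.26 e on N6. The saddle point has a charge of -0.56 e on N5 at the transition state and a charge of -0.06 e on N6.

How much bond is present at the saddle point? There the calculation sets N6-C9 with a bond order of 0.76, N5-C9 with a bond order of 0.55 and C7-N6 with a bond order of 0.68. The fourth changing bond stands as C7-N5 with a bond order of 1.12. And measured against the two ends of the path? N6-C9 has made 64% of its change in bond order, N5-C9 has made 52% of its change in bond order, and C7-N6 has made 30% of its change in bond order. On average the three forming and breaking bonds stand at 49% of their change in bond order, and the structure has a synchronicity of 0.81 at the transition state. The remaining question is the overall look of the saddle point. The blind forecast that the transition state would be central holds: the transition state is central.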